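`[CH:7]#[N+:6][S-:5].C[C:4](C)=[CH:1]c1c(F)c(F)c(F)c(F)c1F>>C[C:4]1(C)[S:5][N:6]=[CH:7][C@@H:1]1c1c(F)c(F)c(F)c(F)c1F`

`[CH:7]#[N+:6][S-:5].C[C:4](C)=[CH:1]c1cccnc1>>C[C:4]1(C)[S:5][N:6]=[CH:7][C@@H:1]1c1cccnc1`

As drawn, from left to right, either reaction is a 1,3-dipolar cycloaddition of a nitrile sulfide to an alkene.

Both reactions share one nitrile sulfide and one alkene skeleton. In the nitrile sulfide, C7 carries a hydrogen and is triply bonded to N6, N6 bears the formal positive charge, and the terminal S5, bonded to N6, bears the formal negative charge. The alkene has its double bond between C1 and C4; C4 carries two methyl groups, and C1 carries one hydrogen and a ring substituent. In both reactions, C7-C1 forms at one end of the nitrile sulfide and S5-C4 forms at the other. No pair of bonded atoms comes apart outright. C1-C4 drops to a single bond, and C7-N6, drawn triple in the nitrile sulfide, is drawn double in the product.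

The one group that is changed is the ring substituent, and it sits directly on C1, a reacting atom that takes on the new bond to C7. In the pentafluorophenyl member it is a benzene ring with a fluorine on each of its five free positions. In the 3-pyridyl member it is a pyridine ring, attached through a carbon separated from the ring nitrogen by one further carbon.

Each product is a five-membered ring holding one sulfur atom, one nitrogen atom and three carbon atoms. Around that ring run C4, S5, N6, C7 and C1, with the two methyl groups on C4, the hydrogen on C7 and the varied ring on C1, which is drawn as a stereocentre of one configuration.

The two barriers have one kind of zero: the separated molecules; no lower barrier is named where the two lie within 1.0 kcal/mol; no structure is optimised anew for either level: the geometries are those of B3LYP-D3(BJ)/def2-SVP; electronic energy and the gas phase hold for every barrier here.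

For the pentafluorophenyl member the barrier at B3LYP-D3(BJ)/def2-SVP is 6.0 kcal/mol, for the 3-pyridyl member it is 5.2 kcal/mol: the two lie 0.8 kcal/mol apart, too close to call.

The pentafluorophenyl member's barrier stands at 9.3 kcal/mol and the 3-pyridyl member's at 7.9 kcal/mol at B3LYP-D3(BJ)/def2-TZVP, a gap of 1.4 kcal/mol with the 3-pyridyl member as the lower.

The pentafluorophenyl member's barrier moves by +3.3 kcal/mol from B3LYP-D3(BJ)/def2-SVP to B3LYP-D3(BJ)/def2-TZVP, the 3-pyridyl member's by +2.7 kcal/mol; with its sign, as the 3-pyridyl member's barrier less the pentafluorophenyl member's, the gap reads -0.8 kcal/mol and then -1.4 kcal/mol: a move of 0.6 kcal/mol.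

Taking the counted pairs of the class together, 522 pairs of 364 reactions, barriers move by 2.7 kcal/mol in the median, gaps by 0.4 kcal/mol, each taken without its sign; in eight of ten pairs the gap moves by 0.8 kcal/mol at most; 284 of the pairs have a gap that is called at B3LYP-D3(BJ)/def2-SVP: at B3LYP-D3(BJ)/def2-TZVP the order is kept in 254 of these, turned round in none and too close to call in 30; this pair is one of those counted.

If a further pair of this class is in question, what the gap is at B3LYP-D3(BJ)/def2-SVP serves as the estimate at B3LYP-D3(BJ)/def2-TZVP, and 0.8 kcal/mol is what eight of ten keep within; a single barrier is another matter: its median move, 2.7 kcal/mol, is at least twice the gap's, 0.4 kcal/mol; these numbers are on the change of level alone, not on how true either level is.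

Here the gap moves by 0.6 kcal/mol and so lies within the 0.8 kcal/mol that eight of ten keep; and an order that cannot be called at B3LYP-D3(BJ)/def2-SVP is called at B3LYP-D3(BJ)/def2-TZVP: the lower barrier is the 3-pyridyl member's.

How often such an estimate holds was counted on some computed cases of the class; for further cases it may hold less often.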